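`CC[c:2]1[n:4][n:1][cH:7][n:8][n:5]1.CO[C:11]#[CH:10]`

The ethyl group sits on ring carbon C2, which lies between N4 and N5. Opposite it, C7 carries a hydrogen and lies between N1 and N8. The six-membered ring holds four nitrogens and two carbons. On the alkyne, C11 carries the methoxy group through its oxygen, and C10 carries a hydrogen. The step as drawn is `CC[c:2]1[n:4][n:1][cH:7][n:8][n:5]1.CO[C:11]#[CH:10]>>CC[C@:2]12[N:4]=[N:1][C@H:7]([N:8]=[N:5]1)[CH:10]=[C:11]2OC`. As drawn, from left to right, this step is a Diels-Alder reaction of an azine with an alkyne.

Two bonds form, C2-C11 and C7-C10, so the ethyl-bearing carbon meets the methoxy-bearing carbon. In the drawn product, C2 and C7 are bridgeheads joined by three bridges of two atoms each: N4-N1, N5-N8 and C11-C10, each drawn as a double bond.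

The forecaster reasoned that the ring would be the electron-deficient partner, and it thought that the methoxy group would make the alkyne a good match. It argued that the methoxy group should push electron density onto C10. The forecaster judged C7 to be the more electrophilic ring carbon, and it reasoned that C2 would be the less inviting site. C10 would then reach toward C7, with C2-C11 closing later on the same descent. The forecaster expected one transition state and no intermediate. It reasoned that the strong match should keep the barrier down, and it thought that the ethyl group and the alkyne would each add to it. The forecaster expected a central transition state.

The setting, unless another is named: electronic energy, B3LYP-D3(BJ)/def2-SVP, the gas phase, with a barrier measured from the complex of the two partners. By bond order is meant the Wiberg bond order in the IAO basis.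

The bonds to watch on the climb are C2-C11 and C7-C10. 26% of the way along the stretch of the path in which the bonds change, the electronic energy at B3LYP-D3(BJ)/def2-SVP in the gas phase lies 19.2 kcal/mol above the complex of the two partners; C2-C11 measures 2.42 Å (bond order 0.14), C7-C10 measures 2.29 Å (0.18).

Where does the transition state lie? 39% of the stretch of the path in which the bonds change lies before the transition state. The better-basis energy on this geometry is a barrier that comes to 22.9 kcal/mol above the complex of the two partners, in electronic energy at ωB97M-V/def2-TZVP//B3LYP-D3(BJ)/def2-SVP in the gas phase. The path's own profile has a barrier that comes to 21.2 kcal/mol above the complex of the two partners, in electronic energy at B3LYP-D3(BJ)/def2-SVP in the gas phase. The blind forecast of 12.0 kcal/mol for the barrier in electronic energy above the complex of the two partners at B3LYP-D3(BJ)/def2-SVP in the gas phase proved 9.2 kcal/mol too low.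

How far have the bonds come at the saddle point? The blind forecast that the transition state would be central does not hold: judged by how far the bond changes have come at the transition state, 29% on average (under 40% early, over 60% late), the transition state is early; the per cent of the stretch says where it lies on the way, which is another measure.

Do C7-C10 and C2-C11 change together or one after the other? C7-C10 has made half of its change by 51% of the stretch of the path in which the bonds change; C2-C11 has made half of its change by 58% of that stretch. The blind forecast that C7-C10 would change before C2-C11 along the path has the numbers leaning in its favour: they put C7-C10 ahead, though not by enough on every measure for a firm call.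

On the number of stages, the forecast that the path would run in one stage holds: along the path the bonds change in one stage.

On the descent, C2-C11 and C7-C10 are the bonds to read once more. 97% of the way along the stretch of the path in which the bonds change, the electronic energy at B3LYP-D3(BJ)/def2-SVP in the gas phase lies 29.2 kcal/mol below the complex of the two partners; C2-C11 measures 1.63 Å (bond order 0.91), C7-C10 measures 1.55 Å (0.99).

From the point at 97% of that stretch the energy has 11.3 kcal/mol yet to fall to the minimum at the product end of the path. The calculation gives a reaction energy of -40.5 kcal/mol between the minima at the two ends of the path, in electronic energy at B3LYP-D3(BJ)/def2-SVP in the gas phase.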